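Faced with `[BH3-:9][NH3+:1].CC(=O)N(C)C[C:2](C)=[O:5]>>[BH2:9][NH2:1].CC(=O)N(C)C[C@H:2](C)[OH:5]`, the forecaster reasoned that the step would release a great deal of energy. It reasoned that a weak bond from boron to hydrogen and a dative link between boron and nitrogen would be traded for new bonds to hydrogen at C2 and O5 and a double bond between boron and nitrogen. The transition state should then sit before the midpoint of the path and count as early.

The step drawn here, read from left to right, is a transfer of two hydrogens from an amine borane to a carbonyl group, whose C2-O5 double bond drops to a single bond.

Partner A is `[BH3-:9][NH3+:1]`, which bears N1, H9, H1 and B9, and partner B is `C[C:2](=[O:5])CN(C)C(C)=O`, which bears C2 and O5. C2 carries a methyl group and a methylene group joined to the amide nitrogen, and O5 is its carbonyl oxygen. H9 stands on B9 and H1 stands on N1.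

How far should the two departing hydrogens have moved at the saddle point? The forecaster expected the transfer from boron to carbon to be the more advanced and more demanding part of the step. It reasoned that B9-H9 would be clearly stretched with H9 about midway. It also reasoned that H1-N1 would stretch only modestly because that bond would be the stronger one and O5 would turn basic only on the arrival of H9.

And how high should the barrier be? The forecaster expected the ketone to be less reactive than an aldehyde and the cyclic arrangement to cost some energy. It judged that both would add to the climb from the separated molecules.

Now the geometry of the path. Along the path the bonds change in one stage. On the nitrogen side the calculation has H1-N1 measuring 1.03 Å at the reactant end of the path and H1-N1 measuring 1.18 Å at the transition state. The forecast of 1.10 Å for H1-N1 was 0.08 Å too short, which counts as a hit.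

On the boron side there is B9-H9 measuring 1.23 Å at the reactant end of the path and B9-H9 measuring 1.40 Å at the transition state. The forecast of 1.35 Å for B9-H9 was 0.05 Å too short, which counts as a hit.

The atoms that receive the hydrogens are next. The oxygen end has H1-O5 measuring 1.33 Å on the way to H1-O5 measuring 0.97 Å at the product end of the path. The carbon end has H9-C2 measuring 1.33 Å at the transition state on the way to H9-C2 measuring 1.11 Å at the product end of the path.

How far has each bond come at the saddle point? For this question, the bond orders are of Wiberg's kind, in the IAO basis and the charges are IAO charges, at B3LYP-D3(BJ)/def2-SVP. H1-N1 has covered 37% of the way to its product bond order at the transition state, and B9-H9 has covered 53% of the way to its product bond order. H1-O5 has covered 37% of the way to its product bond order, and H9-C2 has covered 51% of the way to its product bond order. The four forming and breaking bonds have made 45% of their change in bond order on average. The four bonds show a synchronicity of 0.89 at the transition state. The blind forecast that the transition state would be early does not hold: the transition state is central.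

What happens to the two bonds of the frame and to the charge? The frame shows C2-O5 with a bond order of 1.31 at the transition state and B9-N1 with a bond order of 0.95. Charge passes between the molecules: partner A has given up 0.27 e of charge at the transition state, and partner B has taken up 0.27 e of charge at the transition state. At boron the calculation has -0.35 e on B9 at the reactant end of the path and -0.13 e on B9 at the transition state. For the orbitals of the separate partners, the gap from the HOMO of partner A to the LUMO of partner B at B3LYP-D3(BJ)/def2-SVP, 6.8 eV, and the gap from the HOMO of partner B to the LUMO of partner A at B3LYP-D3(BJ)/def2-SVP, 6.7 eV, are about the same.

That leaves the energies. Here barriers are counted from the separated molecules; unless something else is named they are given in electronic energy, in the gas phase, at PBE0-D3(BJ)/def2-TZVP//B3LYP-D3(BJ)/def2-SVP. The electronic distortion energy of partner A at B3LYP-D3(BJ)/def2-SVP in the gas phase, 26.4 kcal/mol, and that of partner B, 26.2 kcal/mol, are about the same. Against that cost stands an electronic interaction energy of -53.6 kcal/mol between the two distorted partners at the transition state at B3LYP-D3(BJ)/def2-SVP in the gas phase. For the whole step the calculation has a -21.3 kcal/mol reaction energy in electronic energy between the separate, relaxed molecules of the two sides at PBE0-D3(BJ)/def2-TZVP//B3LYP-D3(BJ)/def2-SVP in the gas phase. Counted from the complex, the climb comes out as a barrier of 12.4 kcal/mol in electronic energy above the complex of the two partners at PBE0-D3(BJ)/def2-TZVP//B3LYP-D3(BJ)/def2-SVP in the gas phase. The barrier in electronic energy above the separated molecules in the gas phase, always with the saddle point and the minima on both sides as optimised at B3LYP-D3(BJ)/def2-SVP, comes to 3.6 kcal/mol at B3LYP-D3(BJ)/def2-TZVP, 2.2 kcal/mol at M06-2X/6-311+G(d,p), 3.2 kcal/mol at M06-2X/def2-TZVP and 0.3 kcal/mol at PBE0-D3(BJ)/def2-TZVP. The blind forecast of 24.0 kcal/mol for the barrier in electronic energy above the separated molecules at PBE0-D3(BJ)/def2-TZVP//B3LYP-D3(BJ)/def2-SVP in the gas phase was 23.7 kcal/mol too high.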